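Let us put the step on the board: `FC(F)(F)[C:5]([CH:7]=[CH2:3])=[CH2:1].Brc1ccc(C[CH:6]=[O:4])cc1>>FC(F)(F)[C:5]1=[CH:7][CH2:3][O:4][C@@H:6](Cc2ccc(Br)cc2)[CH2:1]1`. Start with the left-hand side. The trifluoromethyl group stands on C5, an inner carbon of the diene, and C5 is double-bonded to the methylene end C1. Next to C5 sits the other inner carbon, C7, which carries one hydrogen and is double-bonded to the second methylene end, C3. In the aldehyde, C6 is double-bonded to O4 and carries one hydrogen and a methylene group, and that methylene group leads on to the benzene ring with its bromine.

As drawn, from left to right, this step is a hetero-Diels-Alder reaction of a diene with a heterodienophile.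

Now the bookkeeping, read from the drawing. Two bonds form, C1-C6 and C3-O4. C5-C7 rises to a double bond, while C1-C5, C7-C3 and C6-O4 each drop to a single bond. The product is a six-membered ring holding one oxygen, with the trifluoromethyl group still on C5. The calculation has the endo transition state, with the reacting atoms in a ring of six.

So what do we want to ask at this board? How high is the saddle point above the two molecules? How far does the quoted number move when we change the kind of energy? And how far does it move when we change the level and keep the same geometries?

For everything that comes now, energies are given in electronic energy at ωB97M-V/def2-TZVP//B3LYP-D3(BJ)/def2-SVP in the gas phase and a barrier is counted from the separated molecules, unless something else is named. On that footing, the saddle point comes with a barrier of 23.7 kcal/mol above the separated molecules, in electronic energy at ωB97M-V/def2-TZVP//B3LYP-D3(BJ)/def2-SVP in the gas phase.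

Let us go through the kinds of energy one at a time. The next entry on our board is a barrier of 25.7 kcal/mol above the separated molecules, in electronic energy with zero-point energy at ωB97M-V/def2-TZVP//B3LYP-D3(BJ)/def2-SVP in the gas phase.

The enthalpy of activation is the difference in enthalpy between the saddle point and the separated molecules. For this step we write down a barrier of 24.7 kcal/mol above the separated molecules, in enthalpy at ωB97M-V/def2-TZVP//B3LYP-D3(BJ)/def2-SVP in the gas phase.

Free energy comes next, and the calculation has a barrier of 40.2 kcal/mol above the separated molecules, in free energy (harmonic, 1 atm) at ωB97M-V/def2-TZVP//B3LYP-D3(BJ)/def2-SVP in the gas phase. Turning to the low modes, we write a barrier of 40.9 kcal/mol above the separated molecules, in free energy (low modes after Grimme, 1 atm) at ωB97M-V/def2-TZVP//B3LYP-D3(BJ)/def2-SVP in the gas phase. With the other standard state, the harmonic treatment gives a barrier of 38.3 kcal/mol above the separated molecules, in free energy (harmonic, 1 M) at ωB97M-V/def2-TZVP//B3LYP-D3(BJ)/def2-SVP in the gas phase. The low-mode treatment on that standard state gives a barrier of 39.0 kcal/mol above the separated molecules, in free energy (low modes after Grimme, 1 M) at ωB97M-V/def2-TZVP//B3LYP-D3(BJ)/def2-SVP in the gas phase.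

Now we leave the kind of energy and turn to the level. Keeping the structures of the saddle point and of the minima on both sides as B3LYP-D3(BJ)/def2-SVP gave them, the barrier in electronic energy above the separated molecules in the gas phase is 16.5 kcal/mol at B3LYP-D3(BJ)/def2-SVP, 19.0 kcal/mol at PBE0-D3(BJ)/def2-TZVP, 24.9 kcal/mol at ωB97X-D/def2-TZVP and 23.7 kcal/mol at ωB97M-V/def2-TZVP.

We can also write these as shifts, one at a time. Going from B3LYP-D3(BJ)/def2-SVP to PBE0-D3(BJ)/def2-TZVP//B3LYP-D3(BJ)/def2-SVP, in electronic energy in the gas phase, raises the barrier, counted from the separated molecules, by 2.5 kcal/mol. Likewise, going from B3LYP-D3(BJ)/def2-SVP to ωB97X-D/def2-TZVP//B3LYP-D3(BJ)/def2-SVP, in electronic energy in the gas phase, raises the barrier, counted from the separated molecules, by 8.4 kcal/mol.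

That leaves the far end of the path, the ring itself. The step has a reaction energy of -24.7 kcal/mol between the minima at the two ends of the path, in electronic energy at B3LYP-D3(BJ)/def2-SVP in the gas phase. It also has a reaction energy of -26.4 kcal/mol between the minima at the two ends of the path, in electronic energy at ωB97M-V/def2-TZVP//B3LYP-D3(BJ)/def2-SVP in the gas phase.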